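A: The forecaster saw the structures, the bonds that change, the level, the medium and what was asked. It saw no number from the calculation: no energy, no length, no bond order. Here is the step it was handed: `O=[C:4]1[CH2:5][C@@:9](c2ccccc2)(c2ccoc2)[O:3]1>>O=[C:4]=[CH2:5].c1ccc([C:9](c2ccoc2)=[O:3])cc1`.

B: Then read the drawing the way it had to. What is in the ring?

A: Four atoms: C4, C5, C9 and O3. C4 carries the carbonyl oxygen outside the ring, C5 is a methylene, and C9 bears a phenyl group and a furyl group. Two bonds break, C5-C9 and O3-C4. C5-C4 rises to a double bond in ketene, and C9-O3 rises to a double bond in the ketone with the two aryl groups.

The step drawn here, read from left to right, is a [2+2] cycloreversion of a beta-lactone to a ketene and a carbonyl compound.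

B: How did the forecaster picture the two breaking bonds?

A: The forecaster expected C5-C9 to stretch much further, because positive charge at C9 should spread into the phenyl and furyl rings, while negative charge at C5 should spread into the adjacent carbonyl. It reasoned that the oxygen lone pair could push into the developing ketene carbon, so that O3-C4 should keep the ring closed for longer. It pictured both bonds stretched at the transition state.

B: And the energy, and the position of the saddle point?

A: The forecaster reasoned that the fragmentation should be endothermic, because ketene would be a high-energy fragment and, it mistakenly thought, the strong lactone carbonyl would be lost (that carbonyl survives in ketene, though the ester resonance goes). It concluded that bond breaking with charge separation on such a path should fix the height of the barrier. It expected the transition state to lie late and to look like the separated fragments.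

B: Now the calculation. Start with the carbon-carbon bond.

A: The intact ring has C5-C9 at 1.55 Å at the reactant end of the path. The optimised transition state has C5-C9 at 2.42 Å at the transition state. The forecast of 2.20 Å for C5-C9 is 0.22 Å shorter than the calculated value.

B: And the carbon-oxygen bond of the ring?

A: For this bond the computed path has O3-C4 at 1.37 Å at the reactant end of the path and O3-C4 at 1.51 Å at the transition state. The forecast of 1.90 Å for O3-C4 is 0.39 Å longer than the calculated value.

B: Now the look of the transition state.

A: By bond order is meant the Wiberg bond order in the IAO basis, by charge the IAO charge, at B3LYP-D3(BJ)/def2-SVP. The two breaking bonds show a C5-C9 bond order of 0.31 at the transition state and an O3-C4 bond order of 0.73. The other two ring bonds carry a C5-C4 bond order of 1.31 and a C9-O3 bond order of 1.16. C5-C9 has covered 68% of the way to its product bond order, and O3-C4 has covered 30% of the way to its product bond order. On average the two breaking bonds stand at 49% of their change in bond order. The blind forecast that the transition state would be late does not hold: the saddle point is central.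

B: What does the path do along the way?

A: The path has a single stage, and along the path C5-C9 changes before O3-C4.

B: That leaves the energies. What are they counted from?

A: Barriers are counted from the reactant at its lowest located minimum; unless something else is named they are given in electronic energy, in the gas phase, at ωB97M-V/def2-TZVP//B3LYP-D3(BJ)/def2-SVP. The step as drawn carries a 25.6 kcal/mol reaction energy in electronic energy between the separate, relaxed molecules of the two sides at ωB97M-V/def2-TZVP//B3LYP-D3(BJ)/def2-SVP in the gas phase.

B: Does the medium move the barrier?

A: Going from the gas phase to the SMD (solvation model based on density) continuum model of acetonitrile at B3LYP-D3(BJ)/def2-SVP, in electronic energy, moves the barrier, counted from the reactant at its lowest located minimum, by 0.1 kcal/mol, which counts as about the same. For the other medium, going from the gas phase to the SMD (solvation model based on density) continuum model of toluene at B3LYP-D3(BJ)/def2-SVP, in electronic energy, moves the barrier, counted from the reactant at its lowest located minimum, by 0.3 kcal/mol, which counts as about the same.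

B: How high is the barrier itself, then, across the functionals?

A: Keeping the structures of the saddle point and of the minima on both sides as B3LYP-D3(BJ)/def2-SVP gave them, the barrier in electronic energy above the reactant at its lowest located minimum in the gas phase is 41.5 kcal/mol at B3LYP-D3(BJ)/def2-SVP, 48.4 kcal/mol at M06-2X/def2-TZVP, 51.1 kcal/mol at ωB97X-D/6-311+G(d,p), 50.7 kcal/mol at ωB97X-D/def2-TZVP and 50.8 kcal/mol at ωB97M-V/def2-TZVP. The blind forecast of 48.0 kcal/mol for the barrier in electronic energy above the reactant at its lowest located minimum at ωB97M-V/def2-TZVP//B3LYP-D3(BJ)/def2-SVP in the gas phase lies 2.8 kcal/mol under the calculated value.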